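Chlorine sits on one end of a four-carbon chain and bromine on a ring alkene carbon right next to a ketone in `Cl/[CH:3]=[CH:8]\[CH:6]=[CH2:1].O=C1CC[CH:4]=[C:7]1Br>>O=C1CC[C@@H:4]2[C@@H:3](Cl)[CH:8]=[CH:6][CH2:1][C@:7]12Br`. As drawn, from left to right, this step is a Diels-Alder reaction.

The molecule on the left, `[CH2:1]=[CH:6]/[CH:8]=[CH:3]\Cl`, is a chlorobutadiene. C3 carries the chlorine and one hydrogen, C8 and C6 carry one hydrogen each, and C1 is a methylene end. The C8-C3 double bond is drawn cis, with the chlorine and C6 on the same side. The other molecule, `O=C1CC[CH:4]=[C:7]1Br`, is a bromocyclopentenone: a five-membered ring with its double bond between C7 and C4. C7 carries the bromine and is bonded directly to the carbonyl carbon. C4 carries one hydrogen and is bonded to a ring methylene, and a second methylene links that one to the carbonyl carbon.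

Two new carbon-carbon bonds form. C1-C7 joins the methylene end to the bromine-bearing ring carbon, and C3-C4 joins the chlorine-bearing carbon to the ring carbon that carries hydrogen. C7-C4 drops to a single bond, as do C1-C6 and C8-C3, while C6-C8 rises to a double bond.

The product, `O=C1CC[C@@H:4]2[C@@H:3](Cl)[CH:8]=[CH:6][CH2:1][C@:7]12Br`, has a new six-membered ring fused to the old five-membered ring along C7-C4, and its one alkene lies between C6 and C8. C7 now bears bromine, the carbonyl carbon, C1 and C4, with no hydrogen. C3 bears chlorine and hydrogen and is bonded to C4. The drawn product has three stereocentres, at C3, C4 and C7.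

Barriers from the separated molecules, in electronic energy, in the gas phase, on geometries optimised at B3LYP-D3(BJ)/def2-SVP. -14.0 kcal/mol: by so much this step's barrier moves from B3LYP/def2-SVP, 32.6 kcal/mol, to B3LYP-D3(BJ)/def2-SVP, 18.6 kcal/mol. That move has a median of -10.5 kcal/mol in its class (3,831 steps computed alike) and runs from -12.3 kcal/mol to -9.0 kcal/mol in eight of ten: this step lies under the lower end of that span. Add the class's median to a barrier at B3LYP/def2-SVP: in eight of ten or more of these steps the sum lay within 1.8 kcal/mol of the barrier at B3LYP-D3(BJ)/def2-SVP; on a next step of the class allow for as much. For this step the sum did not come within the allowance: 22.1 kcal/mol, 3.5 kcal/mol from its barrier at B3LYP-D3(BJ)/def2-SVP.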